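I start with what is drawn: `CC(C)(C)[CH:3]=[N+:6]=[N-:9].c1coc([C:4]#[CH:7])n1>>CC(C)(C)[C@@H:3]1[N:6]=[N:9][C:4](c2ncco2)=[CH:7]1`. On the left sits the diazo compound `CC(C)(C)[CH:3]=[N+:6]=[N-:9]`. C3 carries one hydrogen and the tert-butyl group, and it is bonded to N6, which is bonded to N9. The other molecule is `[CH:7]#[C:4]c1ncco1`. C4 carries the oxazole ring. C7 is the end carbon of the alkyne and carries a hydrogen. Two bonds form: C3-C7 and N9-C4. Those two closures give the five-membered ring of `CC(C)(C)[C@H]1C=C(c2ncco2)N=N1`.

Now the one change. The other diazo compound, `C[Si](C)(C)[CH:3]=[N+:6]=[N-:9]`, has a trimethylsilyl group where the tert-butyl group stood. Everything else stays as drawn. The varied group sits directly on C3. C3 is an atom that takes on a new bond.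

The forecaster reasoned that the tert-butyl methyls would sit close to C3 and press against the hydrogen on C7. It reasoned that the long bonds at silicon would hold the three methyls farther from the reacting centre. The forecaster thought, probably mistakenly, that silicon would also raise the occupied orbital on C3 and help the attack on C7; compared with tert-butyl, a silyl group tends to lower that orbital. It concluded that the trimethylsilyl member should have the lower barrier. It also guessed a definite size for the gap between the two members.

The barriers come next. Energies are given in electronic energy at ωB97M-V/def2-TZVP//B3LYP-D3(BJ)/def2-SVP in the gas phase and a barrier is counted from the separated molecules, unless something else is named. The blind forecast that the trimethylsilyl member would have the lower barrier does not hold: the barrier in electronic energy above the separated molecules at ωB97M-V/def2-TZVP//B3LYP-D3(BJ)/def2-SVP in the gas phase for the trimethylsilyl member, 14.8 kcal/mol, is higher than that for the tert-butyl member, 11.0 kcal/mol. Now the size of the gap. The blind forecast of 1.5 kcal/mol for the gap by which the trimethylsilyl member would lie below the other, both barriers taken in electronic energy above the separated molecules at ωB97M-V/def2-TZVP//B3LYP-D3(BJ)/def2-SVP in the gas phase, came out 5.3 kcal/mol too large. I fix the difference in one statement: the barrier in electronic energy above the separated molecules at ωB97M-V/def2-TZVP//B3LYP-D3(BJ)/def2-SVP in the gas phase of the tert-butyl member lies 3.8 kcal/mol below that of the trimethylsilyl member.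

I go to the transition states now, one bond at a time. The varied group stands on C3. The bond to ask about is C3-C7. C3-C7 at the transition state of the tert-butyl member, 2.19 Å, is longer than that bond at the transition state of the trimethylsilyl member, 2.12 Å. Next I take N9-C4 and keep both forming bonds in view. The tert-butyl member has lengths of 2.19 Å for C3-C7 and 2.51 Å for N9-C4 at the transition state of the tert-butyl member. The trimethylsilyl member has lengths of 2.12 Å for C3-C7 and 2.48 Å for N9-C4 at the transition state of the trimethylsilyl member.

How far has each bond come? Bond orders are Wiberg bond orders in the IAO basis, at B3LYP-D3(BJ)/def2-SVP. The two members are about the same in the N9-C4 distance, the share of its change in bond order that C3-C7 has made and the share of its change in bond order that N9-C4 has made, all at the transition state. Within each member I compare the two forming bonds. C3-C7 is further along than N9-C4 at the transition state of the trimethylsilyl member. At the transition state of the tert-butyl member, N9-C4 is less advanced than C3-C7. And the place on the path: the transition state is early in both members.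

Where does each step end? The reaction energy in electronic energy between the separate, relaxed molecules of the two sides at ωB97M-V/def2-TZVP//B3LYP-D3(BJ)/def2-SVP in the gas phase for the tert-butyl member, -62.5 kcal/mol, is lower than that for the trimethylsilyl member, -61.0 kcal/mol. I set a second pair of barriers beside the first: the barrier in electronic energy above the separated molecules at B3LYP-D3(BJ)/def2-SVP in the gas phase for the tert-butyl member, 7.4 kcal/mol, is lower than that for the trimethylsilyl member, 10.2 kcal/mol.

Does the C3-C7 distance at the transition state go along with the barrier in this pair?

In this pair the lower barrier in electronic energy above the separated molecules at ωB97M-V/def2-TZVP//B3LYP-D3(BJ)/def2-SVP in the gas phase goes with the longer C3-C7 distance at the transition state.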